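Two bonds have to be made in `N#Cc1cccc([N:1]=[N+:9]=[N-:2])c1.C[C:8]#[C:6]Br>>C[c:8]1[n:1](-c2cccc(C#N)c2)[n:9][n:2][c:6]1Br`: N1-C8 and N2-C6. Look at what they join. N1 is the azide nitrogen that carries the benzene ring with its cyano group, N9 is the central nitrogen, and N2 is the terminal one. On the other partner, C8 carries the methyl group and C6 carries the bromine. The drawn product contains a five-membered ring.

As drawn, from left to right, this step is a 1,3-dipolar cycloaddition of an azide to an alkyne.

So what do you want to know? How high is the barrier of this step? And when somebody quotes that barrier, which kind of energy and which level do they mean?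

Let us fix the ground rules. The setting, unless another is named: electronic energy, ωB97M-V/def2-TZVP//B3LYP-D3(BJ)/def2-SVP, the gas phase, with a barrier measured from the separated molecules. For this saddle point the calculation gives a 21.3 kcal/mol barrier in electronic energy above the separated molecules at ωB97M-V/def2-TZVP//B3LYP-D3(BJ)/def2-SVP in the gas phase. That is your starting value.

Now walk through the kinds of energy. What does the zero-point energy do? Put it in and you reach a 21.9 kcal/mol barrier in electronic energy with zero-point energy above the separated molecules at ωB97M-V/def2-TZVP//B3LYP-D3(BJ)/def2-SVP in the gas phase. Seen from the geometry's own level, going from electronic energy to electronic energy with zero-point energy at B3LYP-D3(BJ)/def2-SVP in the gas phase moves the barrier, counted from the separated molecules, by 0.6 kcal/mol: the two values count as about the same.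

And the enthalpy? The step shows a 21.6 kcal/mol barrier in enthalpy above the separated molecules at ωB97M-V/def2-TZVP//B3LYP-D3(BJ)/def2-SVP in the gas phase. Again from the geometry's own level, going from electronic energy to enthalpy at B3LYP-D3(BJ)/def2-SVP in the gas phase moves the barrier, counted from the separated molecules, by 0.3 kcal/mol: the two values count as about the same.

Free energy comes next, and you get a 33.2 kcal/mol barrier in free energy (harmonic, 1 atm) above the separated molecules at ωB97M-V/def2-TZVP//B3LYP-D3(BJ)/def2-SVP in the gas phase. The geometry's own level offers a second view: going from electronic energy to free energy (harmonic, 1 atm) at B3LYP-D3(BJ)/def2-SVP in the gas phase raises the barrier, counted from the separated molecules, by 11.9 kcal/mol. Treat the low modes differently and the value becomes a 34.4 kcal/mol barrier in free energy (low modes after Grimme, 1 atm) above the separated molecules at ωB97M-V/def2-TZVP//B3LYP-D3(BJ)/def2-SVP in the gas phase.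

The standard state of a free energy for dissolved species is the agreed reference concentration at which each species is counted. Switch to that convention and the calculation arrives at a 31.4 kcal/mol barrier in free energy (harmonic, 1 M) above the separated molecules at ωB97M-V/def2-TZVP//B3LYP-D3(BJ)/def2-SVP in the gas phase. With the low modes treated as before, the step has a 32.5 kcal/mol barrier in free energy (low modes after Grimme, 1 M) above the separated molecules at ωB97M-V/def2-TZVP//B3LYP-D3(BJ)/def2-SVP in the gas phase.

Now keep the geometries and change the level. What do the others give? On the geometries optimised at B3LYP-D3(BJ)/def2-SVP, the saddle point's and those of the minima on both sides, the barrier in electronic energy above the separated molecules in the gas phase comes to 15.9 kcal/mol at B3LYP-D3(BJ)/def2-SVP, 18.6 kcal/mol at B3LYP-D3(BJ)/def2-TZVP, 20.0 kcal/mol at M06-2X/6-31G(d), 24.6 kcal/mol at M06-2X/def2-TZVP and 21.3 kcal/mol at ωB97M-V/def2-TZVP. Set against the geometry's own level, from B3LYP-D3(BJ)/def2-SVP to B3LYP-D3(BJ)/def2-TZVP//B3LYP-D3(BJ)/def2-SVP the barrier, counted from the separated molecules, rises by 2.7 kcal/mol; both barriers are in electronic energy in the gas phase. Next in line, from B3LYP-D3(BJ)/def2-SVP to M06-2X/6-31G(d)//B3LYP-D3(BJ)/def2-SVP the barrier, counted from the separated molecules, rises by 4.1 kcal/mol; both barriers are in electronic energy in the gas phase. And for the remaining one, from B3LYP-D3(BJ)/def2-SVP to M06-2X/def2-TZVP//B3LYP-D3(BJ)/def2-SVP the barrier, counted from the separated molecules, rises by 8.7 kcal/mol; both barriers are in electronic energy in the gas phase.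

Where does the step lead?

The step shows a reaction energy of -65.0 kcal/mol in electronic energy between the minima at the two ends of the path at B3LYP-D3(BJ)/def2-SVP in the gas phase.

The step has a reaction energy of -68.3 kcal/mol in electronic energy between the minima at the two ends of the path at ωB97M-V/def2-TZVP//B3LYP-D3(BJ)/def2-SVP in the gas phase.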